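`O=[c:8]1[o:1][c:6](-c2ccc(-c3ccccn3)s2)[n:4][s:7]1`

Look at the ring first, and you will see five atoms in it: O1, C6, N4, S7 and C8. C8 stands between O1 and S7 and carries a carbonyl oxygen. C6 stands between O1 and N4, and its substituent is a thiophene ring, which in turn carries a pyridine ring. Here is the step as drawn: `O=[c:8]1[o:1][c:6](-c2ccc(-c3ccccn3)s2)[n:4][s:7]1>>O=[C:8]=[O:1].c1ccc(-c2ccc([C:6]#[N+:4][S-:7])s2)nc1`.

The step drawn here, read from left to right, is a loss of carbon dioxide from a 1,3,4-oxathiazol-2-one to a nitrile sulfide.

What has to happen? C6-O1 breaks and S7-C8 breaks, two bonds in all. C8 departs with O1 and the carbonyl oxygen as the small molecule on the right. And what remains? You see C6 and N4 drawn with a triple bond, a positive charge on N4 and a negative charge on S7, and both outer rings carry over as they were.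

That leaves you with open questions. How high is the barrier to this step? Does that figure change with the level of theory you read it at? And where does the step end?

Fix the convention before any number: barriers are counted from the reactant at its lowest located minimum; unless something else is named they are given in electronic energy, in the gas phase, at ωB97M-V/def2-TZVP//B3LYP-D3(BJ)/def2-SVP. For this saddle point, the calculation arrives at a barrier of 42.3 kcal/mol in electronic energy above the reactant at its lowest located minimum at ωB97M-V/def2-TZVP//B3LYP-D3(BJ)/def2-SVP in the gas phase.

Now hold the structures still and change only the level of theory. Keeping the structures of the saddle point and of the minima on both sides as B3LYP-D3(BJ)/def2-SVP gave them, the barrier in electronic energy above the reactant at its lowest located minimum in the gas phase is 33.9 kcal/mol at B3LYP-D3(BJ)/def2-SVP, 42.1 kcal/mol at M06-2X/6-31G(d), 40.9 kcal/mol at M06-2X/def2-TZVP, 41.3 kcal/mol at PBE0-D3(BJ)/def2-TZVP and 42.3 kcal/mol at ωB97M-V/def2-TZVP.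

What does each switch amount to, counted from the level that supplied the geometries? In electronic energy in the gas phase, the change from B3LYP-D3(BJ)/def2-SVP to M06-2X/6-31G(d)//B3LYP-D3(BJ)/def2-SVP raises the barrier, counted from the reactant at its lowest located minimum, by 8.2 kcal/mol. Next, in electronic energy in the gas phase, the change from B3LYP-D3(BJ)/def2-SVP to M06-2X/def2-TZVP//B3LYP-D3(BJ)/def2-SVP raises the barrier, counted from the reactant at its lowest located minimum, by 7.0 kcal/mol. Last, in electronic energy in the gas phase, the change from B3LYP-D3(BJ)/def2-SVP to PBE0-D3(BJ)/def2-TZVP//B3LYP-D3(BJ)/def2-SVP raises the barrier, counted from the reactant at its lowest located minimum, by 7.4 kcal/mol.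

Where does the step lead, then? You arrive at carbon dioxide and the nitrile sulfide, and the energy of that end is the final thing to read. The path has a reaction energy in electronic energy between the minima at the two ends of the path at B3LYP-D3(BJ)/def2-SVP in the gas phase that comes to 7.6 kcal/mol. It also has a reaction energy in electronic energy between the minima at the two ends of the path at ωB97M-V/def2-TZVP//B3LYP-D3(BJ)/def2-SVP in the gas phase that comes to 17.8 kcal/mol.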